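Step to work through: `C1Cc2c(cc(OC)c(c2)OC)[C@@]2([N:4]1CCC[CH2:3][Br:9])C(=O)Nc1ccc(Cl)cc21>>c1cc(cc2c1NC(=O)[C@]12[N+:4]2(CCC[CH2:3]2)CCc2c1cc(c(OC)c2)OC)Cl.[Br-:9]`

On seeing these structures the forecaster thought that a neutral molecule turning into an ion pair in the gas phase should need a transition state with substantial charge separation, and that this should make the barrier high.

The step is a displacement of bromide by an amine of the same chain, which closes a ring.

Reading the drawing myself: N4 carries a chain of four carbons, and C3 is the terminal carbon of that chain, bonded to Br9. N4-C3 forms and C3-Br9 breaks. The new ring in the product has five atoms. The nitrogen of the product is an ammonium centre, and bromide stands apart as an anion.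

The forecaster reasoned that two things should offset the cost of separating charge: the attraction between the developing ammonium centre and the departing bromide, and the quality of bromide as a leaving group. It judged that the lactam carbonyl on the adjacent carbon should make the lone pair of N4 slightly less available. It expected that making a quaternary centre beside a quaternary carbon would push the barrier up somewhat.

The forecaster reasoned that charge must build up before the ion pair gains its attraction in the gas phase, so the carbon-bromine bond should be stretched well beyond its normal length. It also reasoned that the short tether should hold the nitrogen close, and that ion-pair formation in the gas phase should demand strong nucleophilic engagement, so the forming nitrogen-carbon bond should be fairly short.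

Both geometries and energies rest on the neural network potential OrbMol v2. Gas-phase electronic energy is meant, counted from the starting minimum.

Height comes up for checking now, and the computation yields a barrier that comes to 29.1 kcal/mol. The blind forecast of 27.0 kcal/mol for the barrier lies 2.1 kcal/mol under the calculated value. The path was traced from a single starting conformer.

Next comes a reaction energy that comes to 11.1 kcal/mol between the two end minima, the products lying together as an ion pair.

Now the two changing bonds. The bond orders are of Wiberg's kind, taken from GFN2-xTB. The saddle point carries N4-C3 with a bond order of 0.37 in the transition state and C3-Br9 with a bond order of 0.50.

Geometry of the bond to bromine: the reactant has a C3-Br9 length of 1.95 Å at the start of the path, and the optimised saddle point shows C3-Br9 measuring 2.54 Å at the saddle. The forecast of 2.60 Å for C3-Br9 is 0.06 Å longer than the calculated value.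

On the nitrogen side, the saddle point shows N4-C3 at 1.99 Å at the saddle point, and the product shows N4-C3 at 1.53 Å at the path's end. The blind forecast of 2.05 Å for N4-C3 at the transition state is 0.06 Å longer than the calculated value. The potential was trained to match ωB97M-V with def2-TZVPD. The reaction energy is uphill only because nothing solvates the ions in the gas phase: in a polar solvent such a ring closure runs downhill, to the ammonium salt.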